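`C[Si](C)(C)[C:4]1=[CH:2][CH2:6]O[CH2:5]1`

Read off the drawing first: the ring oxygen sits between C5 and C6, the two carbons that hold the reacting hydrogens, and the trimethylsilyl group sits on C4, right next to C5. The step as drawn: `C[Si](C)(C)[C:4]1=[CH:2][CH2:6]O[CH2:5]1>>C[Si](C)(C)[c:4]1[cH:2][cH:6]o[cH:5]1.[H][H]`. The step drawn here, read from left to right, is a loss of dihydrogen from a five-membered ring (a 1,4-elimination across the ring). On the left stands one molecule, a dihydrofuran ring carrying the trimethylsilyl group. On the right stand two: the silylated furan `C[Si](C)(C)[c:4]1[cH:2][cH:6]o[cH:5]1` and dihydrogen `[H][H]`. C5 and C6 are both methylene carbons, each with two hydrogens as drawn, and each gives up one of them. On the carbon side of C6 the ring goes on to C2, which carries a single hydrogen and the one ring double bond of the left side. H6-C6 breaks, C5-H5 breaks, and H6-H5 forms. Writing the furan with alternating single and double bonds, C6-C2 rises to a double bond, C4-C5 rises to a double bond, and C2-C4 drops to a single bond. The geometries, the harmonic frequencies and the energies all come from one level, B3LYP-D3(BJ)/def2-SVP in the gas phase; both reaction energies are taken between the separate, relaxed molecules of the two sides, the reactant side's energy being taken off the product side's; the class is one in which one molecule becomes two; free energies are for ideal gases at 298.15 K, each species at 1 atm. The correction of this step is -14.1 kcal/mol: its reaction energy is 11.8 kcal/mol in electronic energy and -2.3 kcal/mol in free energy. The entropy term alone comes to -8.1 kcal/mol: two molecules move and turn freely where one did, and what was vibration is now free motion; the remaining -6.0 kcal/mol of the correction comes from zero-point energy and thermal enthalpy. Over all 8,144 computed steps in which one molecule becomes two, whatever their class, none larger than 24 non-hydrogen atoms, -15.1 kcal/mol is the median correction, and from -17.1 kcal/mol to -13.3 kcal/mol lie four in five; so a step of no known class is estimated by its electronic reaction energy less 15.1 kcal/mol, with 2.0 kcal/mol as the margin. That margin comes from the steps counted, most of which lose a small molecule, and does not hold for every class: many steps that split a molecule take off about 18 kcal/mol. The 210 steps counted for this class have their median correction at -14.7 kcal/mol, and four in five of the corrections lie between -15.8 kcal/mol and -14.0 kcal/mol; this step lies inside that range. The finer rule puts the reaction energy in free energy of a further step of the class at its electronic reaction energy less 14.7 kcal/mol, margin 1.1 kcal/mol (how far that range reaches from its median); the two margins come from how far the corrections scatter; the error of the level itself is in neither. For this step the coarser estimate is -3.3 kcal/mol, the computed value -2.3 kcal/mol: 1.0 kcal/mol away, inside the coarser rule's margin of 2.0 kcal/mol. With the class known, 11.8 kcal/mol less 14.7 kcal/mol comes to -2.9 kcal/mol, which leaves 0.6 kcal/mol to the computed -2.3 kcal/mol, inside the class's margin of 1.1 kcal/mol; the nearer estimate is the class's.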